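`C[C@@H:1]1[CH:5]=[C:4](Br)[CH2:6][N:7]=[N:2]1>>C/[CH:1]=[CH:5]/[C:4](Br)=[CH2:6].[N:7]#[N:2]`

`C[C@@H:1]1[CH:5]=[C:4](C(F)(F)F)[CH2:6][N:7]=[N:2]1>>C/[CH:1]=[CH:5]/[C:4](C(F)(F)F)=[CH2:6].[N:7]#[N:2]`

One class holds both reactions shown: taken from left to right as drawn, either one is a retro-Diels-Alder loss of dinitrogen from a 3,6-dihydropyridazine to a diene.

The bromo member and the trifluoromethyl member share one pattern of change. Each has a single molecule on the left-hand side, a six-membered ring of four carbon atoms and two adjacent nitrogen atoms, and two molecules on the right-hand side, an open-chain diene and dinitrogen. In both reactions C1-N2 and C6-N7 break, and the ring is gone on the right-hand side. Four further bonds differ between the two sides. C1-C5 and C4-C6, drawn single on the left-hand side, are double bonds on the right-hand side, and C5-C4, drawn double on the left-hand side, drops to a single bond. N7-N2, a double bond in the ring, rises to the triple bond of dinitrogen. The stereocentre at C1 on the left-hand side is absent from the right-hand side. One group separates the two members: a bromine atom in the bromo member, a trifluoromethyl group in the trifluoromethyl member. On both sides it sits on C4, an atom whose bonds change: C5-C4 and C4-C6 meet there. C4 is also next to C6, an atom of the broken C6-N7 bond.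

Two reaction energies within 1.0 kcal/mol of each other are too close to call; otherwise the more negative one is named as the lower; structures are not part of the comparison: reactants and products are the gas-phase ones in both media; neither the kind of energy nor the level changes: each number is an electronic reaction energy at B3LYP-D3(BJ)/def2-SVP; both reaction energies are defined alike: the difference between the separate, relaxed molecules of the two sides, with the left-hand side subtracted. The bromo member's reaction energy in the gas phase amounts to -32.9 kcal/mol, the trifluoromethyl member's to -31.0 kcal/mol; the two differ by 1.9 kcal/mol, with the bromo member the lower. In a conductor-like polarizable continuum model of acetonitrile the bromo member shows a reaction energy of -29.9 kcal/mol, the trifluoromethyl member one of -27.6 kcal/mol, so that the bromo member lies 2.3 kcal/mol lower. The trifluoromethyl member's reaction energy less the bromo member's equals the energy of an exchange on paper, in which the trifluoromethyl member's reaction runs forwards and the bromo member's backwards. From the gas phase to the conductor-like model of acetonitrile, +3.0 kcal/mol is the shift of the bromo member's reaction energy and +3.4 kcal/mol that of the trifluoromethyl member's; with its sign, the difference is +1.9 kcal/mol before and +2.3 kcal/mol after the change, 0.4 kcal/mol apart. For this class the count runs over 315 pairs, which draw on 253 reactions: a reaction energy shifts by 3.2 kcal/mol in the median, a difference by 0.4 kcal/mol (sizes only); eight in ten differences change by 0.8 kcal/mol at most; a lower member can be named in the gas phase in 240 pairs: in the conductor-like model of acetonitrile the same member is lower in 221, the other in 1, and the call is too close in 18; this pair is part of that count. For a pair of the class that was not counted, the difference in the gas phase serves as the estimate in the conductor-like model of acetonitrile, to within 0.8 kcal/mol eight times out of ten; the lower member stays the lower in 221 of 240 pairs that can be ranked; single reaction energies are shifted at least twice as much, 3.2 kcal/mol against 0.4 kcal/mol in the median; agreement between the two settings is counted; the accuracy of the continuum model is a separate matter. This pair's own difference changes by 0.4 kcal/mol between the two settings, within the rule's 0.8 kcal/mol; in the gas phase as in the conductor-like model of acetonitrile, the lower reaction energy belongs to the bromo member.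

How often such an estimate holds was counted on some computed cases of the class; for further cases it may hold less often.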